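Question: which bonds change between the labelled atoms in `CC[C@H:3]1[C:6](=O)[CH:8]=[C:9]1Cl>>CC/[CH:3]=[C:9](\Cl)[CH:8]=[C:6]=O`, what does each reacting atom bear on either side of the arrow, and how high is the barrier of this step?

The reactant `CC[C@H:3]1[C:6](=O)[CH:8]=[C:9]1Cl` is a ring of four carbons, C3, C6, C8 and C9, and each of them carries something different. C3 is the saturated ring carbon: it bears an ethyl group and a hydrogen, and it is a stereocentre as drawn. Its neighbour C6 is the ketone carbon, doubly bonded to its oxygen. C8 stands next to the carbonyl and bears one hydrogen, and C9 bears the chlorine. C8 and C9 share the one carbon-carbon double bond of the ring, and C9 is bonded to C3, which closes the ring.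

The step drawn here, read from left to right, is an electrocyclic ring opening of a cyclobutenone to a vinylketene.

Reactant and product are isomers, so every atom of the one is found in the other. The bond drawn in the reactant and absent from the product joins the ketone carbon to the ethyl-bearing carbon: C6-C3 breaks. The three remaining changes are changes of bond order along the chain C6, C8, C9, C3. C6-C8 rises to a double bond, C9-C3 rises to a double bond, and C8-C9 drops to a single bond.

The product `CC/[CH:3]=[C:9](\Cl)[CH:8]=[C:6]=O` is an open chain in which the four carbons run C3, C9, C8, C6. New in it is the ketene end, where C6 now bears two double bonds, one to its oxygen and one to C8. Also new is the alkene C9-C3, where C3 now bears the ethyl group and its hydrogen as a trigonal carbon, and the stereocentre of the reactant is gone. As drawn, the ethyl group and the chlorine stand cis across this double bond.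

Counted from the reactant at its lowest located minimum; in this class one molecule passes through the saddle point; all at B3LYP-D3(BJ)/def2-SVP, geometries and harmonic frequencies too, as an ideal gas at 298.15 K and 1 atm. Added here are the changes in zero-point energy and thermal enthalpy and the entropy term, which is minus the temperature times the change in entropy. In electronic energy 23.1 kcal/mol, in free energy 21.1 kcal/mol: this reaction's correction comes to -2.0 kcal/mol. By itself the entropy term is -0.3 kcal/mol: on one molecule's way to the saddle point, translation and nearly all rotation stay as they were. Four in five of 606 counted reactions of the class show a correction from -2.4 kcal/mol to -1.3 kcal/mol, median -1.8 kcal/mol; here it lies inside that range. Among these reactions a correction of -1.8 kcal/mol brought the electronic barrier to the one in free energy, within a margin of 0.6 kcal/mol, in at least four cases in five. Here: 21.3 kcal/mol with the median correction, 21.1 kcal/mol by the calculation: 0.2 kcal/mol apart, inside the margin.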